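`c1ccc(/[CH:8]=[CH:4]\[CH:9]=[CH:6]/[CH:1]=[CH2:5])cc1`

The bonds to be made and broken lie along the chain C5, C1, C6, C9, C4, C8 in `c1ccc(/[CH:8]=[CH:4]\[CH:9]=[CH:6]/[CH:1]=[CH2:5])cc1>>c1ccc([C@@H:8]2[CH2:5][CH:1]=[CH:6][CH:9]=[CH:4]2)cc1`. As drawn, from left to right, this step is a 6 pi electrocyclic ring closure. The reactant is a phenyl-substituted hexatriene: an open chain of six carbons in that order, with double bonds drawn at C5-C1, C6-C9 and C4-C8. C5 is a terminal methylene carbon carrying two hydrogens. C8, at the opposite end of the chain, carries one hydrogen and the phenyl group. C1, C6, C9 and C4 each carry one hydrogen. The C6-C9 double bond is drawn cis, with C1 and C4 on the same side of it. The C4-C8 double bond is also drawn cis, with C9 and the phenyl group on the same side of it. One bond forms: C5-C8, a new single bond between the two chain ends, which closes the chain into a six-membered ring. No bond breaks. Each of C5-C1, C6-C9 and C4-C8 drops to a single bond, and each of C1-C6 and C9-C4 rises to a double bond. None of the bonds of the phenyl ring is among those that change. The product is a cyclohexadiene whose new ring has its two double bonds at C1-C6 and C9-C4. C5 is now a ring methylene carbon, and C8 is a saturated ring carbon bearing one hydrogen and the phenyl group, drawn as a stereocentre of one configuration. Gas phase, electronic energies, barriers from the reactant at its lowest located minimum; the geometries come from B3LYP-D3(BJ)/def2-SVP. Between B3LYP-D3(BJ)/def2-SVP and B3LYP-D3(BJ)/def2-TZVP this step's barrier moves by +0.9 kcal/mol: from 30.8 kcal/mol to 31.7 kcal/mol. Eight of ten of the 171 steps of its class computed alike show a move between +0.1 kcal/mol and +1.0 kcal/mol, with a median of +0.6 kcal/mol: this step lies inside that span. Add the class's median to a barrier at B3LYP-D3(BJ)/def2-SVP: in eight of ten or more of these steps the sum lay within 0.5 kcal/mol of the barrier at B3LYP-D3(BJ)/def2-TZVP; on a next step of the class allow for as much. For this step too the sum came within the allowance: 31.4 kcal/mol, 0.3 kcal/mol from its barrier at B3LYP-D3(BJ)/def2-TZVP; without the median added the miss is 0.9 kcal/mol; this step is itself among the 171 steps counted.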